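Student: Which bonds have to be made and broken to get from the left side to the right side of `O=[C:7]=[CH2:6].C[Si](C)(C)[CH:1]=[C:3]=O>>C[Si](C)(C)[C@@H:1]1[C:7](=O)[CH2:6][C:3]1=O`?

Tutor: The bonds to make are C6-C3 and C7-C1. Neither of the drawn double bonds that change breaks completely: C6-C7 drops to a single bond, and C1-C3 drops to a single bond. The step drawn here, read from left to right, is a [2+2] cycloaddition of two ketenes to a cyclobutane-1,3-dione. Now take the molecules one by one. On the left stands `[CH2:6]=[C:7]=O`, the unsubstituted ketene, with C6 as its methylene end and C7 as its central carbon, which bears oxygen. The other partner is `C[Si](C)(C)[CH:1]=[C:3]=O`, with C1 as its end carbon and C3 as its central carbon, which also bears oxygen. The trimethylsilyl group and a hydrogen sit on C1, and two hydrogens sit on C6. On the right stands one molecule, `C[Si](C)(C)[CH:1]1[C:7](=O)[CH2:6][C:3]1=O`, whose ring has four carbons, running C1, C7, C6, C3. Each new bond joins the end carbon of one ketene to the central carbon of the other. C7 and C3 are ketone carbons in this ring, and they are linked through C6 on one side and through C1 on the other. In this class two molecules become one; energies, geometries and harmonic frequencies alike come from B3LYP-D3(BJ)/def2-SVP, gas phase; for both reaction energies the reactant side's energy is taken off the product side's: a difference between the separate, relaxed molecules of the two sides. A correction of +4.3 kcal/mol leads from this step's reaction energy of -23.9 kcal/mol in electronic energy to -19.6 kcal/mol with zero-point energy. Zero-point energy is what vibrations hold even at absolute zero; where two molecules join, part of their translation and rotation turns into new vibrations, which add to the product side's zero-point energy. Leaving the class aside and counting all 22,029 computed steps in which two molecules become one, none larger than 28 non-hydrogen atoms, the corrections have their median at +4.5 kcal/mol; +3.4 kcal/mol to +5.6 kcal/mol holds four in five; without a class to go by, the estimate is the electronic reaction energy plus 4.5 kcal/mol, give or take 1.1 kcal/mol. That margin comes from the classes counted, most of them cycloadditions, and holds less often outside them. Counting this class alone, 52 steps give a median correction of +3.4 kcal/mol, four in five between +3.2 kcal/mol and +3.7 kcal/mol; the step told here stands over that range. The reaction energy with zero-point energy of a further step of this class is estimated by its electronic reaction energy plus 3.4 kcal/mol, the margin being 0.3 kcal/mol, as far as that range reaches from the median; what the margin covers is the correction's spread, not the error of a reaction energy. On this step, by the count of molecules alone, -23.9 kcal/mol plus 4.5 kcal/mol gives -19.4 kcal/mol, 0.2 kcal/mol from the computed -19.6 kcal/mol: inside the count's margin of 1.1 kcal/mol. With the class known, -23.9 kcal/mol plus 3.4 kcal/mol comes to -20.5 kcal/mol, which leaves 0.9 kcal/mol to the computed -19.6 kcal/mol, outside the class's margin of 0.3 kcal/mol; the nearer estimate is the coarser one.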